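The reactant `O[CH:2]1[N:8]=[CH:4][CH:7]([OH:3])[NH:1]1` is a ring of five atoms. C2 carries a hydroxyl group and sits between the two nitrogens, N8 and N1. N8 is doubly bonded to C4, and C4 is joined to C7. C7 bears the hydroxyl oxygen O3 and is bonded to N1, which carries a hydrogen.

What must happen to reach the open chain `[H]/[N:1]=[CH:7]/[CH:4](/[N:8]=[CH:2]/O)[OH:3]`? The bond C4-O3 forms, while C7-O3 breaks and C2-N1 breaks. The hydroxyl group moves from one carbon to its neighbour, and the ring opens at the carbon between the nitrogens. As drawn, C4-N8 drops to a single bond, C2-N8 rises to a double bond and C7-N1 rises to a double bond. The reacting atoms form a ring of six atoms at the saddle point.

What would one expect from the structures alone? The forecaster reasoned that the lone pairs of O3 would lean toward the imine carbon C4 as the opening motion, pushing the imine electrons onto N8. It reasoned that N8 would then drive the cleavage of C2-N1. The forecaster mistakenly thought that only the released N1 could push its lone pair into C7 and expel O3 from there, though that lone pair is already available in the closed ring. So the new bond of O3 was expected to appear before the old one goes, and the path was expected to run in two stages through one transition state. The forecaster judged that a hydroxyl shift joined to a ring cleavage should be costly in a neutral molecule with no proton relay. It expected the transition state to lie midway, since bond making and bond breaking should be balanced there.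

Two conventions are needed to follow the path: energies are given in electronic energy at B3LYP-D3(BJ)/def2-SVP in the gas phase, unless something else is named, and a barrier is counted from the minimum at the reactant end of the path, and by bond order is meant the Wiberg bond order in the IAO basis.

Where do the three bonds around O3 and N1 stand at the reactant end of the stretch? In the calculation, 2% into the stretch of the path in which the bonds change, the electronic energy at B3LYP-D3(BJ)/def2-SVP in the gas phase stands at 12.8 kcal/mol above the minimum at the reactant end of the path; C4-O3 is 2.16 Å long (bond order 0.07), C2-N1 is 1.48 Å long (0.94), C7-O3 is 1.53 Å long (0.83).

How high is the top? The path passes over a 43.5 kcal/mol barrier in electronic energy above the minimum at the reactant end of the path at B3LYP-D3(BJ)/def2-SVP in the gas phase. A single-point refinement on the same geometry yields a 45.1 kcal/mol barrier in electronic energy above the minimum at the reactant end of the path at ωB97M-V/def2-TZVP//B3LYP-D3(BJ)/def2-SVP in the gas phase. On the height, the blind forecast of 40.0 kcal/mol for the barrier in electronic energy above the minimum at the reactant end of the path at B3LYP-D3(BJ)/def2-SVP in the gas phase came out 3.5 kcal/mol too low.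

Where along the stretch is that top? The transition state lies at 45% of the stretch of the path in which the bonds change. The blind forecast that the transition state would be central holds: judged by how far the bond changes have come, the transition state is central.

The next thing to look at is the ring bond on the way to the product, beside the two bonds of the oxygen. On the product side, 75% into the stretch of the path in which the bonds change, the electronic energy at B3LYP-D3(BJ)/def2-SVP in the gas phase stands at 34.3 kcal/mol above the minimum at the reactant end of the path; C4-O3 is 1.47 Å long (bond order 0.85), C2-N1 is 1.94 Å long (0.34), C7-O3 is 2.26 Å long (0.07).

Do the bonds change in a sequence? For the ring bond the computed path is clear: along the path C2-N1 lags behind C4-O3, and along the path C2-N1 lags behind C7-O3. The forecast that C2-N1 would break before C7-O3 does not hold. For the two bonds of the migrating oxygen, the blind forecast that C4-O3 would change before C7-O3 along the path stays open: the calculation does not settle it.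

How many stages does the path have? Regarding its shape, the forecast that the path would run in two stages does not hold: along the path the bonds change in one stage.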